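`C/[N:8]=[N+:3](\C)[N-:9]C(=O)C(F)(F)F.COC(=O)O[CH:6]=[CH2:5]>>COC(=O)O[C@H:6]1[N:8](C)[N:3](C)[N:9](C(=O)C(F)(F)F)[CH2:5]1`

`C/[N:8]=[N+:3](\C)[N-:9]C(=O)C(F)(F)F.C[CH:6]=[CH2:5]>>C[N:8]1[N:3](C)[N:9](C(=O)C(F)(F)F)[CH2:5][C@@H:6]1C`

The two reactions shown share their class: either one, taken from left to right as drawn, is a 1,3-dipolar cycloaddition of an azimine to an alkene.

The methoxycarbonyloxy member and the methyl member begin from the same azimine, a chain of three nitrogens in the order N8, N3, N9. N8 and N3 each carry a methyl group, and N9 carries a trifluoroacetyl group. As drawn, N8 is double-bonded to N3, N3 has a formal positive charge and N9 a formal negative charge. The other molecule on the left-hand side is an alkene with the double bond C6-C5: C5 is a methylene end, and C6 has one hydrogen and one substituent. On the right-hand side of each reaction stands a single molecule, a five-membered ring of N8, N3, N9, C5 and C6 with no formal charges. For both members the new bonds on the right-hand side are N8-C6 and N9-C5. C6-C5 drops to a single bond, and N8-N3 drops to a single bond. The one group that is changed is the substituent on C6. In the methoxycarbonyloxy member it is the methoxycarbonyloxy group, joined to C6 through an oxygen atom; in the methyl member it is a methyl group, joined to C6 through its carbon. On the left-hand side the group sits on C6, an atom of the alkene double bond. On the right-hand side it sits on C6 as a ring substituent, on an atom whose bonds have changed, with N8 and C5 as the ring neighbours.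

The structures of reactants and products were optimised once, in the gas phase, and both media use them; only the medium changes; the reaction energies stay electronic and at B3LYP-D3(BJ)/def2-SVP; lower means further towards the negative; at 1.0 kcal/mol or less apart, two reaction energies are too close to call; both reaction energies are defined alike: the difference between the separate, relaxed molecules of the two sides, with the left-hand side subtracted.

The reaction energies in the gas phase are -52.9 kcal/mol (the methoxycarbonyloxy member) and -44.8 kcal/mol (the methyl member): the methoxycarbonyloxy member is lower in reaction energy by 8.1 kcal/mol.

For the reaction energy in a conductor-like polarizable continuum model of acetonitrile the calculation returns -45.2 kcal/mol for the methoxycarbonyloxy member and -39.1 kcal/mol for the methyl member: a difference of 6.1 kcal/mol, and the methoxycarbonyloxy member lies lower.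

Subtracting the methoxycarbonyloxy member's reaction energy from the methyl member's gives the energy of a formal exchange: the methyl member's reaction forwards, the methoxycarbonyloxy member's backwards.

Between the gas phase and the conductor-like model of acetonitrile the shifts in reaction energy are +7.7 kcal/mol for the methoxycarbonyloxy member, +5.7 kcal/mol for the methyl member; that takes the difference from +8.1 kcal/mol to +6.1 kcal/mol: a change of 2.0 kcal/mol.

For this class the count runs over 289 pairs, which draw on 214 reactions: the median sizes are 6.1 kcal/mol for the shift of a reaction energy and 1.0 kcal/mol for the change of a difference; in eight pairs out of ten the change stays at 1.7 kcal/mol or less; ranking is possible in the gas phase for 224 pairs: in the conductor-like model of acetonitrile the ranking comes out the same in 193, opposite in 1, too close to call in 30; this pair is part of that count.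

For a pair of the class that was not counted, no correction is applied: the difference in the gas phase is taken over in the conductor-like model of acetonitrile, and eight times out of ten that misses by 1.7 kcal/mol or less; of the 224 ranked pairs the ranking survives in 193; one reaction energy alone shifts by 6.1 kcal/mol in the median, at least double the 1.0 kcal/mol of a difference; whether the continuum model is right in itself, these counts do not say.

In this pair the difference changes by 2.0 kcal/mol, outside the rule's 1.7 kcal/mol; the ranking is the same both times: the methoxycarbonyloxy member lies lower in the gas phase and in the conductor-like model of acetonitrile.

How often such an estimate holds was counted on some computed cases of the class; for further cases it may hold less often.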